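Student: When the peracid hands its oxygen to this alkene, in what sequence do the bonds change, and how high is the climb?

Let us start with the drawn structures. The alkene is `CC(C)C[CH:5]=[CH2:2]`. C2 is the terminal methylene end and carries only hydrogens. C5 is the inner alkene carbon and carries one hydrogen and a methylene group that leads on to an isopropyl group. The peracid is `C[C:10](=[O:4])[O:1][OH:3]`. Its carbon C10 holds a methyl group, the carbonyl oxygen O4 and the peroxide oxygen O1. O1 is joined to the outer oxygen O3, and O3 bears the hydrogen H3.

The products are the epoxide `CC(C)C[C@H:5]1[CH2:2][O:3]1` and the acid `C[C:10]([OH:4])=[O:1]`. O3 ends up in a ring of three atoms. On the way C2-O3 forms and C5-O3 forms. The peroxide bond O3-O1 breaks. O3-H3 breaks, and H3-O4 forms on the former carbonyl oxygen.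

What would one say from the structures alone? A forecaster who saw no numbers reasoned that the alkene, with a single alkyl chain as its donor, would be only moderately reactive toward the outer oxygen. The forecaster judged that the acetyl group should make that oxygen a good electrophile, and it reasoned that the barrier would therefore be of middling height. The forecaster expected the peroxide bond to be stretched at the transition state while both new bonds to carbon would be partly made. It thought that the transition state should therefore be central. The forecaster pictured H3 as still resting on O3 at that point. It reasoned that the hydrogen would cross only once the leaving fragment had become acetate-like, so that C2-O3 would change before O3-H3. The forecaster concluded that the path would run in two stages, with the relocation of the hydrogen expected as the second.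

Now to the calculation. Two conventions apply throughout: barriers are counted from the complex of the two partners; unless something else is named they are given in electronic energy, in the gas phase, at B3LYP-D3(BJ)/def2-SVP. Also, the bond orders are of Wiberg's kind, in the IAO basis and the charges are IAO charges.

Follow the path from the reactant end and stop at the top of the climb. Look there at the two contacts from O3 to the alkene carbons, at the peroxide bond, and at where H3 stands between its two oxygens: 44% into the stretch of the path in which the bonds change, the electronic energy at B3LYP-D3(BJ)/def2-SVP in the gas phase stands at 19.2 kcal/mol above the complex of the two partners; C2-O3 is 2.04 Å long (bond order 0.34), C5-O3 is 2.08 Å long (0.30), H3-O4 is 1.59 Å long (0.17), O3-H3 is 1.02 Å long (0.69), O3-O1 is 1.85 Å long (0.51). On the map of the path, the transition state lies at 44% of the stretch of the path in which the bonds change. As to its position: the blind forecast that the transition state would be central does not hold: judged by how far the bond changes have come, the transition state is early.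

This height is the barrier itself, and the calculation finds a barrier in electronic energy above the complex of the two partners at B3LYP-D3(BJ)/def2-SVP in the gas phase that comes to 19.2 kcal/mol. A single-point energy on the same geometry yields a barrier in electronic energy above the complex of the two partners at ωB97M-V/def2-TZVP//B3LYP-D3(BJ)/def2-SVP in the gas phase that comes to 27.9 kcal/mol. Concerning the height, the blind forecast of 18.0 kcal/mol for the barrier in electronic energy above the complex of the two partners at B3LYP-D3(BJ)/def2-SVP in the gas phase was 1.2 kcal/mol too low, which counts as a hit.

Next, the sequence. For the peroxide bond, O3-O1 reaches half of its change at 46% of the stretch of the path in which the bonds change. For the bond to the terminal carbon, C2-O3 reaches half of its change at 55% of that stretch. The hydrogen is the remaining question: O3-H3 reaches half of its change at 82% of that stretch, and along the path H3-O4 and O3-H3 change together. The blind forecast that C2-O3 would change before O3-H3 along the path holds: along the path C2-O3 changes before O3-H3.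

Does the move of the hydrogen make a separate stage? The forecast that the path would run in two stages does not hold: the path runs in one stage.

Finally, go to the product end and look at the same five bonds once more, above all at which oxygen now holds H3: 99% into the stretch of the path in which the bonds change, the electronic energy at B3LYP-D3(BJ)/def2-SVP in the gas phase stands at 25.2 kcal/mol below the complex of the two partners; C2-O3 is 1.56 Å long (bond order 0.89), C5-O3 is 1.65 Å long (0.82), H3-O4 is 1.01 Å long (0.69), O3-H3 is 1.57 Å long (0.17), O3-O1 is 2.28 Å long (0.03).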